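Question: how high is the barrier for moving a cyano group from carbon to nitrogen in `C[NH:5][CH:6](C#N)[C:2]#N`, and how does that number change when the same stationary points are evaluated at other levels of theory?

The bonds change within a ring of three atoms at the saddle point, made up of N5, C6 and C2. In the reactant `C[NH:5][CH:6](C#N)[C:2]#N`, N5 is an amine nitrogen that carries a methyl group and one hydrogen, and it is bonded to C6. C6 carries one hydrogen and two cyano groups, and C2 is the carbon of one of them. In the product `C[NH+:5]([C:2]#N)[CH-:6]C#N`, that cyano group stands on nitrogen. Two bonds change in this step: N5-C2 forms and C6-C2 breaks. The bond between N5 and C6 is drawn single on both sides, so the cyano carbon passes from one end of it to the other. As drawn, the product has a formal positive charge at N5 and a formal negative charge at C6, which keeps its hydrogen and the second cyano group. The reactant is drawn with no formal charges at all.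

Two things are open. How high does the saddle point lie above the reactant minimum? And what happens to that height when other levels are applied to the same stationary points? The saddle point and the minima on both sides of it were optimised once; every other level is a single point on those geometries. For what comes next, the level is B3LYP-D3(BJ)/def2-SVP in the gas phase and the energies are given in electronic energy, unless something else is named; a barrier is counted from the minimum at the reactant end of the path.

For the height of the saddle point the calculation gives the four levels side by side: on the geometries optimised at B3LYP-D3(BJ)/def2-SVP, the saddle point's and those of the minima on both sides, the barrier in electronic energy above the minimum at the reactant end of the path in the gas phase comes to 70.7 kcal/mol at B3LYP-D3(BJ)/def2-SVP, 70.8 kcal/mol at B3LYP/def2-SVP, 72.8 kcal/mol at M06-2X/def2-TZVP and 74.4 kcal/mol at ωB97M-V/def2-TZVP.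

The next question is where the path ends. At the level of the geometries the calculation gives a reaction energy in electronic energy between the minima at the two ends of the path at B3LYP-D3(BJ)/def2-SVP in the gas phase that comes to 60.9 kcal/mol. With the dispersion term left out it gives a reaction energy in electronic energy between the minima at the two ends of the path at B3LYP/def2-SVP//B3LYP-D3(BJ)/def2-SVP in the gas phase that comes to 61.4 kcal/mol. The third level gives a reaction energy in electronic energy between the minima at the two ends of the path at M06-2X/def2-TZVP//B3LYP-D3(BJ)/def2-SVP in the gas phase that comes to 61.1 kcal/mol. The fourth gives a reaction energy in electronic energy between the minima at the two ends of the path at ωB97M-V/def2-TZVP//B3LYP-D3(BJ)/def2-SVP in the gas phase that comes to 62.3 kcal/mol.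

Now the shifts of the barrier against the level of the geometries, in the same order of levels. According to the calculation, at B3LYP-D3(BJ)/def2-SVP, in electronic energy, the D3(BJ) dispersion term moves the barrier, counted from the minimum at the reactant end of the path, by 0.0 kcal/mol, which counts as about the same. Next, in electronic energy in the gas phase, the change from B3LYP-D3(BJ)/def2-SVP to M06-2X/def2-TZVP//B3LYP-D3(BJ)/def2-SVP raises the barrier, counted from the minimum at the reactant end of the path, by 2.1 kcal/mol. Finally, in electronic energy in the gas phase, the change from B3LYP-D3(BJ)/def2-SVP to ωB97M-V/def2-TZVP//B3LYP-D3(BJ)/def2-SVP raises the barrier, counted from the minimum at the reactant end of the path, by 3.7 kcal/mol.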